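`C[C:7]1=[C:4](C)[C@H:8](F)[C:9]1=O`

The bonds that have to change all lie in the ring of the reactant: C9-C8, C9-C7, C4-C8 and C7-C4, as drawn in `C[C:7]1=[C:4](C)[C@H:8](F)[C:9]1=O>>C[C:7](/[C:4](C)=[CH:8]\F)=[C:9]=O`. C9-C8 breaks. C9-C7 rises to a double bond, C4-C8 rises to a double bond, and C7-C4 drops to a single bond. The ring as drawn has four atoms. Fluorine sits on C8, and a methyl group sits on each of C4 and C7. On the right-hand side, the open chain carries C9 at its end, bonded to C7 and to its oxygen.

As drawn, from left to right, this step is an electrocyclic ring opening of a cyclobutenone to a vinylketene.

How high is the climb to the saddle point, and what does "the barrier" mean when one saddle point can be quoted as several numbers?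

Every number needs its terms: the level is ωB97M-V/def2-TZVP//B3LYP-D3(BJ)/def2-SVP in the gas phase and the energies are given in electronic energy, unless something else is named; a barrier is counted from the reactant at its lowest located minimum. The step faces a 40.4 kcal/mol barrier in electronic energy above the reactant at its lowest located minimum at ωB97M-V/def2-TZVP//B3LYP-D3(BJ)/def2-SVP in the gas phase.

What does zero-point energy do to that number? The step then shows a 38.6 kcal/mol barrier in electronic energy with zero-point energy above the reactant at its lowest located minimum at ωB97M-V/def2-TZVP//B3LYP-D3(BJ)/def2-SVP in the gas phase.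

What of enthalpy? The climb comes out as a 38.6 kcal/mol barrier in enthalpy above the reactant at its lowest located minimum at ωB97M-V/def2-TZVP//B3LYP-D3(BJ)/def2-SVP in the gas phase.

Free energy is next, and the harmonic treatment gives a 38.6 kcal/mol barrier in free energy (harmonic, 1 atm) above the reactant at its lowest located minimum at ωB97M-V/def2-TZVP//B3LYP-D3(BJ)/def2-SVP in the gas phase.

How are the soft vibrations handled? The treatment of low modes after Grimme gives each vibration an entropy between that of a harmonic oscillator and that of a free rotor, the closer to the rotor the softer the vibration, while zero-point energy and enthalpy stay harmonic. Treated this way, the step shows a 38.5 kcal/mol barrier in free energy (low modes after Grimme, 1 atm) above the reactant at its lowest located minimum at ωB97M-V/def2-TZVP//B3LYP-D3(BJ)/def2-SVP in the gas phase.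

One more choice remains, the standard state. The harmonic treatment gives a 38.6 kcal/mol barrier in free energy (harmonic, 1 M) above the reactant at its lowest located minimum at ωB97M-V/def2-TZVP//B3LYP-D3(BJ)/def2-SVP in the gas phase. The low modes after Grimme give a 38.5 kcal/mol barrier in free energy (low modes after Grimme, 1 M) above the reactant at its lowest located minimum at ωB97M-V/def2-TZVP//B3LYP-D3(BJ)/def2-SVP in the gas phase.

Do other levels, on the same geometries, return the same barrier? The barrier in electronic energy above the reactant at its lowest located minimum in the gas phase, always with the saddle point and the minima on both sides as optimised at B3LYP-D3(BJ)/def2-SVP, comes to 36.7 kcal/mol at B3LYP-D3(BJ)/def2-SVP, 39.4 kcal/mol at M06-2X/6-311+G(d,p), 41.9 kcal/mol at ωB97X-D/def2-SVP and 40.4 kcal/mol at ωB97M-V/def2-TZVP. Set against the geometry's own level, going from B3LYP-D3(BJ)/def2-SVP to M06-2X/6-311+G(d,p)//B3LYP-D3(BJ)/def2-SVP, in electronic energy in the gas phase, raises the barrier, counted from the reactant at its lowest located minimum, by 2.7 kcal/mol. Likewise, going from B3LYP-D3(BJ)/def2-SVP to ωB97X-D/def2-SVP//B3LYP-D3(BJ)/def2-SVP, in electronic energy in the gas phase, raises the barrier, counted from the reactant at its lowest located minimum, by 5.2 kcal/mol.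

Where does the step lead? The path closes with a 2.8 kcal/mol reaction energy in electronic energy between the minima at the two ends of the path at B3LYP-D3(BJ)/def2-SVP in the gas phase. It also closes with a 6.2 kcal/mol reaction energy in electronic energy between the minima at the two ends of the path at ωB97M-V/def2-TZVP//B3LYP-D3(BJ)/def2-SVP in the gas phase.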